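In `[CH:5]#[N+:7][NH-:2].COC[C:4](C)=[CH2:6]>>COC[C@@:4]1(C)[CH:5]=[N:7][NH:2][CH2:6]1` two bonds have to be made, C5-C4 and N2-C6, and two drawn multiple bonds have to give up one order each, C5-N7 and C4-C6. The step drawn here, read from left to right, is a 1,3-dipolar cycloaddition of a nitrile imine to an alkene.

What is the first molecule? The nitrile imine `[CH:5]#[N+:7][NH-:2]` is a chain of three heavy atoms: C5, N7 and N2. C5 bears one hydrogen and is drawn with a triple bond to N7, which carries the formal positive charge. N2 bears one hydrogen and the formal negative charge, and a single bond joins it to N7.

What is the second molecule? The alkene `COC[C:4](C)=[CH2:6]` has its double bond between C4 and C6. C6 is a methylene end with two hydrogens. C4 bears no hydrogen; its two other substituents are a methyl group and a methoxymethyl group.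

Which end meets which? The drawing joins the carbon end of the chain, C5, to the substituted alkene carbon C4, and the nitrogen end, N2, to the methylene end C6. At the saddle point the reacting atoms form a ring of five atoms.

What becomes of the multiple bonds? C4-C6 drops to a single bond. C5-N7 is drawn as a double bond on the product side.

What is new in the product? The molecule `COC[C@@:4]1(C)[CH:5]=[N:7][NH:2][CH2:6]1` holds a ring of five atoms, closed by the two new bonds, and its formal charges are gone. C4 now bears four carbon neighbours and is drawn as a stereocentre.

Gas phase, electronic energies, barriers from the separated molecules; the geometries come from B3LYP-D3(BJ)/def2-SVP. -6.5 kcal/mol: by so much this step's barrier moves from B3LYP/def2-SVP, 11.4 kcal/mol, to B3LYP-D3(BJ)/def2-SVP, 4.9 kcal/mol. Its class, 173 steps computed alike, has a median of -6.6 kcal/mol for that change, with eight of ten from -7.9 kcal/mol to -5.7 kcal/mol: this step lies inside that span. What to allow for on a next step of this class computed alike: 1.3 kcal/mol around the barrier at B3LYP/def2-SVP with the class's median added, as in eight of ten or more of these steps. This step's own sum, 4.8 kcal/mol, misses its barrier at B3LYP-D3(BJ)/def2-SVP by 0.1 kcal/mol: within the allowance.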